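What the forecaster had in hand were two drawn structures, the list of bonds that change, and the level and medium of the calculation to come; no energy, no length and no bond order was available to it. The reactant is `C=C(O)/[C:6](C)=[CH:5]/[C:3](=C)[CH:1]=O` and the product is `C=C(O)[C:6](C)([CH:1]=O)[CH:5]=[C:3]=C`. As drawn, the formyl carbon C1 is bonded to C3, which also bears a methylene group and is linked through C5 to C6. C6 carries a methyl group and the enol unit. In the product C1 is attached to C6, which has become a quaternary carbon. C3-C1 breaks, C6-C1 forms, C6-C5 drops to a single bond, and C3-C5 rises to a double bond, leaving C3 as the middle carbon of an allene. The reacting atoms C1, C3, C5 and C6 form a ring of four atoms at the transition state.

From these structures the forecaster reasoned that the formyl group would move in a single motion from one end of the three-carbon unit to the other. It reasoned that C1 would have to keep a partial bond to both carbons at once, and that such a tight arrangement should be costly. The forecaster thought that the substituents would do nothing much to reduce this cost. It expected the product to be the less stable arrangement. It expected the new bond to be somewhat longer than the departing one at the transition state, since the forecaster judged the receiving carbon to be encumbered by its methyl and enol groups. Both partial bonds were expected to lie in the same neighbourhood of length, and the transition state was expected to be central.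

The geometry comes before the energy. The departing bond starts as C3-C1 measuring 1.50 Å at the reactant end of the path, and the optimised saddle point has C3-C1 measuring 2.02 Å at the transition state. For this breaking bond, the forecast of 2.08 Å for C3-C1 was 0.06 Å too long, which counts as a hit. The new bond appears at the same saddle point as C6-C1 measuring 2.05 Å, on its way to C6-C1 measuring 1.55 Å at the product end of the path. The blind forecast of 2.20 Å for C6-C1 at the transition state was 0.15 Å too long, which counts as a hit.

How far each bond has come is a matter of bond orders, and here charges are IAO charges and bond orders are Wiberg bond orders in the IAO basis, at B3LYP-D3(BJ)/def2-SVP. In the calculation C6-C1 stands at 43% of its change in bond order at the transition state, while C3-C1 stands at 62% of its change in bond order. Across the pair, the two forming and breaking bonds have made 53% of their change in bond order on average. Concerning the position of the saddle point on the path, the blind forecast that the transition state would be central holds: the transition state is central.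

There remains the height of the climb. A convention is needed for it: unless something else is named, an energy here is an electronic energy at ωB97M-V/def2-TZVP on geometries from B3LYP-D3(BJ)/def2-SVP in the gas phase, and a barrier is counted from the minimum at the reactant end of the path. The product end of the path lies at a reaction energy of 15.6 kcal/mol in electronic energy between the minima at the two ends of the path at ωB97M-V/def2-TZVP//B3LYP-D3(BJ)/def2-SVP in the gas phase. The formyl shift itself faces a 74.0 kcal/mol barrier in electronic energy above the minimum at the reactant end of the path at ωB97M-V/def2-TZVP//B3LYP-D3(BJ)/def2-SVP in the gas phase. On this quantity, the blind forecast of 40.0 kcal/mol for the barrier in electronic energy above the minimum at the reactant end of the path at ωB97M-V/def2-TZVP//B3LYP-D3(BJ)/def2-SVP in the gas phase was 34.0 kcal/mol too low.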